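Question: how does the ring closure between `[CH:2]#[N+:6][CH2-:5]` and `[CH2:1]=[CH:8]C(N)=O` run along its path, where on that path does the transition state lie, and how high is the barrier?

Two bonds have to be made: C2-C8 forms, and C5-C1 forms. No bond of either partner is broken outright. With its labels the whole change is `[CH:2]#[N+:6][CH2-:5].NC(=O)[CH:8]=[CH2:1]>>NC(=O)[C@@H:8]1[CH:2]=[N:6][CH2:5][CH2:1]1`. In the three-atom partner `[CH:2]#[N+:6][CH2-:5]` the carbon C2 and the methylene carbon C5 are both attached to N6, which carries the formal positive charge, while C5 carries the formal negative one. In the amide partner `NC(=O)[CH:8]=[CH2:1]` the carbon C8 bears the carboxamide group and C1 is the unsubstituted methylene end. C2 joins C8 and C5 joins C1, so a ring closes, and the product `NC(=O)[C@@H:8]1[CH:2]=[N:6][CH2:5][CH2:1]1` holds a five-membered ring with one nitrogen atom in it. Within that ring C8-C1 drops to a single bond, and C2-N6 drops from a triple to a double bond. The formal charges on N6 and C5 are gone in the product, and C8 has become a stereocentre that still bears the carboxamide group. The optimised saddle point has the amide carbonyl group s-cis to the reacting C8-C1 double bond.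

Three things are open. Do the bond changes come in one stage or in several? Where on the path is the top of the climb? How high is that top?

Two conventions come ahead of the numbers. For the electronic description, the charges are IAO charges and the bond orders are of Wiberg's kind, in the IAO basis. For everything energetic, the level is B3LYP-D3(BJ)/def2-SVP in the gas phase and the energies are given in electronic energy, unless something else is named; a barrier is counted from the complex of the two partners.

As for the course of the path, along the path the bonds change in one stage.

The places to look at on the way up are the two gaps between the partners, from C2 to C8 and from C5 to C1, each with its bond order. The calculation finds that at 25% of the stretch of the path in which the bonds change the electronic energy at B3LYP-D3(BJ)/def2-SVP in the gas phase is 6.3 kcal/mol above the complex of the two partners, with C2-C8 at 2.58 Å (bond order 0.14), C5-C1 at 2.49 Å (0.18).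

The next thing to settle is the position of the top. On that, the transition state lies at 33% of the stretch of the path in which the bonds change. Judged by how far the bond changes have come, the transition state is early.

For each new bond the midpoint of its own change can then be located. In the computed path C5-C1 reaches half of its change at 48% of the stretch of the path in which the bonds change, and C2-C8 reaches half of its change at 58% of that stretch.

Beyond both midpoints the same two distances are worth reading again, now beside the energy relative to the complex. There, at 74% of the stretch of the path in which the bonds change the electronic energy at B3LYP-D3(BJ)/def2-SVP in the gas phase is 22.5 kcal/mol below the complex of the two partners, with C2-C8 at 2.05 Å (bond order 0.68), C5-C1 at 1.84 Å (0.85).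

What remains is the height of the climb. The path's own top corresponds to a barrier of 6.9 kcal/mol in electronic energy above the complex of the two partners at B3LYP-D3(BJ)/def2-SVP in the gas phase. On the same geometries, the second energy evaluation yields a barrier of 7.9 kcal/mol in electronic energy above the complex of the two partners at ωB97M-V/def2-TZVP//B3LYP-D3(BJ)/def2-SVP in the gas phase.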